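We begin with the ring of atoms in which the bonds change, and for that we need the whole step on the board: `CC[c:1]1o[cH:2][cH:4][cH:5]1.c1cc(C[CH:8]=[O:3])co1>>CC[C@:1]12O[C@H:2]([CH:4]=[CH:5]1)[O:3][C@H:8]2Cc1ccoc1`. The step drawn here, read from left to right, is a hetero-Diels-Alder reaction of a diene with a heterodienophile. At the saddle point, which is the exo one, six reacting atoms form the ring: C1, C5, C4, C2, O3 and C8. Of these, C1, C5, C4 and C2 belong to `CC[c:1]1[cH:5][cH:4][cH:2]o1`, while O3 and C8 are the aldehyde group of `[O:3]=[CH:8]Cc1ccoc1`. C1 carries the ethyl group and C2 a hydrogen, and the ring oxygen joins the two. C8 carries a hydrogen and a methylene group, and on that methylene group sits a five-membered ring with an oxygen in it.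

Let us walk round the changes. Two bonds form: C1-C8 closes on one side and C2-O3 on the other. C8-O3 drops to a single bond. In the diene, C1-C5 and C4-C2 each drop to a single bond, and C5-C4 rises to a double bond. The ring oxygen stays bonded to C1 and to C2, and it ends up as a bridge between them.

So we have two questions on the board. How high is the saddle point, and where does the product side lie? And how far do these numbers differ from one level to the next?

The saddle point and the minima on both sides are optimised at B3LYP-D3(BJ)/def2-SVP, and every other level we take up is a single point on those geometries. The level is B3LYP-D3(BJ)/def2-SVP in the gas phase, the energies are given in electronic energy and a barrier is counted from the separated molecules, unless something else is named. For the climb to the saddle point the calculation gives a 23.5 kcal/mol barrier at B3LYP-D3(BJ)/def2-SVP in the gas phase, in electronic energy, above the separated molecules. The step as a whole carries a reaction energy of 4.6 kcal/mol at B3LYP-D3(BJ)/def2-SVP in the gas phase, in electronic energy, between the separate, relaxed molecules of the two sides.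

Now we go from one basis set to another, staying with the same functional. What do we get at B3LYP-D3(BJ)/def2-TZVP? The saddle point comes out with a 27.8 kcal/mol barrier at B3LYP-D3(BJ)/def2-TZVP//B3LYP-D3(BJ)/def2-SVP in the gas phase, in electronic energy, above the separated molecules. For the step as a whole we write down a reaction energy of 9.9 kcal/mol at B3LYP-D3(BJ)/def2-TZVP//B3LYP-D3(BJ)/def2-SVP in the gas phase, in electronic energy, between the separate, relaxed molecules of the two sides. In electronic energy in the gas phase, the change from B3LYP-D3(BJ)/def2-SVP to B3LYP-D3(BJ)/def2-TZVP//B3LYP-D3(BJ)/def2-SVP raises the barrier, counted from the separated molecules, by 4.3 kcal/mol.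

What does B3LYP/6-31G(d) make of the same set of structures? Here we have a 30.4 kcal/mol barrier at B3LYP/6-31G(d)//B3LYP-D3(BJ)/def2-SVP in the gas phase, in electronic energy, above the separated molecules. Beside it on the board goes a reaction energy of 12.1 kcal/mol at B3LYP/6-31G(d)//B3LYP-D3(BJ)/def2-SVP in the gas phase, in electronic energy, between the separate, relaxed molecules of the two sides. In electronic energy in the gas phase, the change from B3LYP-D3(BJ)/def2-SVP to B3LYP/6-31G(d)//B3LYP-D3(BJ)/def2-SVP raises the barrier, counted from the separated molecules, by 6.9 kcal/mol.

The final name on our board is M06-2X/6-311+G(d,p), another functional with another basis set. Its single points yield a 25.0 kcal/mol barrier at M06-2X/6-311+G(d,p)//B3LYP-D3(BJ)/def2-SVP in the gas phase, in electronic energy, above the separated molecules. For the step as a whole they yield a reaction energy of 0.8 kcal/mol at M06-2X/6-311+G(d,p)//B3LYP-D3(BJ)/def2-SVP in the gas phase, in electronic energy, between the separate, relaxed molecules of the two sides. In electronic energy in the gas phase, the change from B3LYP-D3(BJ)/def2-SVP to M06-2X/6-311+G(d,p)//B3LYP-D3(BJ)/def2-SVP raises the barrier, counted from the separated molecules, by 1.5 kcal/mol.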